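`O=[S@@:3]1[CH2:2][CH:8]=[CH:5][C@@H:4](c2cccc(F)c2)[O:1]1`

The bonds in question are C2-S3 and C4-O1, in the reaction drawn as `O=[S@@:3]1[CH2:2][CH:8]=[CH:5][C@@H:4](c2cccc(F)c2)[O:1]1>>O=[S:3]=[O:1].Fc1cccc(/[CH:4]=[CH:5]\[CH:8]=[CH2:2])c1`. The step drawn here, read from left to right, is a retro-hetero-Diels-Alder loss of sulfur dioxide from a sultine to a diene. The starting material is a six-membered ring made of S3, C2, C8, C5, C4 and O1. S3 is a sulfur carrying one doubly bonded oxygen outside the ring, and it is a stereocentre, as is C4. C2 is a methylene between S3 and C8, C8 and C5 are the two alkene carbons of the ring, and C4 carries one hydrogen and a meta-fluorophenyl group and is tied to O1. The product side has two separate molecules. One is sulfur dioxide, in which S3 holds O1 and the oxygen it carried outside the ring. The other is an open-chain butadiene with a fluorophenyl group, with C2 as its methylene end and C4 as the carbon carrying the aryl ring. C2-S3 breaks and C4-O1 breaks. O1-S3 rises to a double bond. C2-C8 rises to a double bond, C5-C4 rises to a double bond, and C8-C5 drops to a single bond. The aryl ring and C8 stand cis across C5-C4 as drawn. The two levels differ in how the energy is computed, not in the structures: the geometries are those of B3LYP-D3(BJ)/def2-SVP; by reaction energy is meant the difference between the separate, relaxed molecules of the two sides; all energies are electronic energies in the gas phase. From B3LYP/def2-SVP to B3LYP-D3(BJ)/def2-SVP this step's reaction energy goes from 5.6 kcal/mol to 12.4 kcal/mol; that is a shift of +6.8 kcal/mol. Within the class, over 326 counted steps, the shift has a median of +7.7 kcal/mol, eight of ten from +6.0 kcal/mol to +8.9 kcal/mol; this step, one of those counted, lies inside that span. As to a further step of the class, its reaction energy at B3LYP/def2-SVP plus 7.7 kcal/mol stands for the one at B3LYP-D3(BJ)/def2-SVP; 1.7 kcal/mol is the margin, that span's farthest reach from its median; what the margin covers is the shift's spread among the counted steps, not the error of either level. Worked on this step, 5.6 kcal/mol plus 7.7 kcal/mol makes 13.3 kcal/mol; at B3LYP-D3(BJ)/def2-SVP the calculation gives 12.4 kcal/mol; the two values lie 0.9 kcal/mol apart, inside the margin.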